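Groups on the reacting atoms, straight off the drawing: `C[n:6]1[n:9][n:8][c:2](-c2ccc(-c3ccc(Cl)cc3)cc2)[n:4]1>>C[N-:6][N+:4]#[C:2]c1ccc(-c2ccc(Cl)cc2)cc1.[N:9]#[N:8]`. N6 carries a methyl group. C2 carries the biaryl group: a phenyl ring joined to C2, a second phenyl ring on the para position of that one, and a chlorine on the second ring, para to the link between the two rings. N4, N8 and N9 carry no substituent at all. Neighbours, for my own reference: N4 sits between C2 and N6, which are the two substituted ring atoms. N8 is next to C2, and N9 is next to N6.

As drawn, from left to right, this step is a loss of dinitrogen from a 2,5-disubstituted tetrazole to a nitrile imine.

Now the account of the step. The reactant `C[n:6]1[n:9][n:8][c:2](-c2ccc(-c3ccc(Cl)cc3)cc2)[n:4]1` has a five-membered ring of four nitrogens and one carbon. Going round it by labels: N6, N9, N8, C2, N4, and back to N6. Two ring bonds break, C2-N8 and N6-N9. These two cuts open the ring at two places and leave two fragments. One fragment is the adjacent pair N9 and N8, which leaves as dinitrogen, `[N:9]#[N:8]`. There, N9-N8 is drawn as a triple bond. The other fragment is the open chain `C[N-:6][N+:4]#[C:2]c1ccc(-c2ccc(Cl)cc2)cc1`, running from the methyl group through N6 and N4 to C2 and on to the biaryl group. In that chain, C2-N4 is drawn as a triple bond. N4 bears a formal positive charge and N6 a formal negative charge, and these are the only formal charges in the products. The reactant is drawn with none.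

Bookkeeping, to keep it straight: one molecule goes in and two come out, and no other reagent takes part. Every bond in the two products joins atoms that were already neighbours in the ring, which means no new connection appears between atoms that were apart. N4 and N6 stay joined throughout. The methyl group stays on N6, the biaryl group stays on C2, and the chlorine stays where it is on the outer phenyl ring.

A bond's progress is the share made of its change in Wiberg bond order from end to end of the path; the energies, electronic, in the gas phase, at B3LYP-D3(BJ)/def2-SVP, count from the minimum at the reactant end of the path. The barrier comes to 44.0 kcal/mol, the reaction energy to +25.4 kcal/mol. The saddle point in numbers: C2-N8 1.83 Å (bond order 0.50) and N6-N9 2.16 Å (bond order 0.33). There the two breaking bonds have come 69% of their way on the mean; in its class, 74 steps computed alike, the median is 68% and eight of ten lie between 67% and 71%: this step lies inside that span. These steps split at their median reaction energy, +20.4 kcal/mol: the less uphill half has its saddle points at a median of 68%, the other half at 69%: within a point of each other: in this class the two halves do not part; this step is of the more uphill half. Over 87 classes computed alike the classes' saddle points lie at a median of 27% in the most downhill third of the classes, by their median reaction energies (-107.9 kcal/mol to -31.5 kcal/mol), of 39% in the middle third and of 51% in the third at the uphill end (-9.5 kcal/mol to +39.7 kcal/mol); this step's class, at +20.4 kcal/mol, stands in the last third; for related steps textbooks know this direction, the more downhill the earlier the saddle point, as the Hammond postulate. On a next step of this step's class allow for 3 points to either side of the class's median: eight of ten or more of its steps lie within that.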